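Which groups sit on the reacting atoms? In `CCC[c:1]1[n:9][n:6][n:5](C)[n:8]1>>CCC[C:1]#[N+:8][N-:5]C.[N:9]#[N:6]`, a propyl group sits on C1 and a methyl group on N5. The ring as drawn is five-membered, with one carbon and four nitrogens, and N6, N8 and N9 bear no substituent.

As drawn, from left to right, this step is a loss of dinitrogen from a 2-substituted tetrazole to a nitrile imine.

Which bonds of the ring are lost? C1-N9 and N5-N6 break, and the ring opens into two molecules.

What is new in the products? N6 and N9 depart as dinitrogen, with N6-N9 drawn as a triple bond. In the other product, C1-N8 is drawn as a triple bond, N8 carries a formal positive charge, and N5, bonded to N8 and its methyl group, carries a formal negative charge.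

Counted from the minimum at the reactant end of the path: electronic energies, gas phase, geometries from B3LYP-D3(BJ)/def2-SVP throughout. +6.8 kcal/mol: by so much this step's barrier moves from B3LYP-D3(BJ)/def2-SVP, 43.9 kcal/mol, to ωB97M-V/def2-TZVP, 50.7 kcal/mol. The moves of 67 steps computed alike in its class have the median +7.6 kcal/mol; eight of ten moves range from +7.2 kcal/mol to +8.0 kcal/mol: this step lies under the lower end of that span. The barrier at ωB97M-V/def2-TZVP of a next step computed alike is estimated by its barrier at B3LYP-D3(BJ)/def2-SVP with the class's median added, give or take 0.4 kcal/mol: no fewer than eight of ten counted steps lay within the allowance. With nothing added this step's barriers at B3LYP-D3(BJ)/def2-SVP and at ωB97M-V/def2-TZVP lie 6.8 kcal/mol apart; the sum with the median is 51.5 kcal/mol, 0.8 kcal/mol the distance left: outside the allowance. This step is one of the 67 steps counted.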